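What do the two molecules in this step carry at their reacting atoms, and which bonds change between them?

Let us begin with the groups on those atoms, which can be read straight off the drawing: `[CH2:8]=[S+:2][O-:7].C/[CH:3]=[CH:4]\c1cccnc1>>C[C@H:3]1[O:7][S:2][CH2:8][C@H:4]1c1cccnc1`. The step drawn here, read from left to right, is a 1,3-dipolar cycloaddition of a sulfine (a thiocarbonyl oxide) to an alkene. The sulfine `[CH2:8]=[S+:2][O-:7]` is a chain of three atoms: C8 is a methylene end, bearing two hydrogens and doubly bonded to S2, and S2 carries a positive formal charge and is singly bonded to O7, which carries a negative one. The alkene `C/[CH:3]=[CH:4]\c1cccnc1` has its double bond between C3 and C4. C3 bears a methyl group and one hydrogen. C4 bears one hydrogen and a pyridine ring, joined through a ring carbon that is not next to the ring nitrogen. The methyl group and the pyridine ring stand on the same side of that double bond as drawn. Two bonds form: C8-C4 joins the methylene end to the carbon with the pyridine ring, and O7-C3 joins the oxygen to the carbon with the methyl group. C8-S2 drops to a single bond, and C4-C3 drops to a single bond. In the product `C[C@H:3]1[O:7][S:2][CH2:8][C@H:4]1c1cccnc1`, O7, S2, C8, C4 and C3 make up a ring of five atoms with no formal charges, and C3 and C4 are both stereocentres.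

The structures are the gas-phase ones throughout, and a solvent model is laid on them in single-point calculations; barriers are heights above the separated molecules; all barriers rest on electronic energies from B3LYP-D3(BJ)/def2-SVP. In the gas phase this step's barrier is 9.3 kcal/mol; in a conductor-like polarizable continuum model of toluene it is 10.5 kcal/mol: a change of +1.2 kcal/mol. Taking the 492 counted steps of the class together, the barrier shifts by a median of +1.3 kcal/mol, in eight of ten steps by +0.7 kcal/mol to +1.9 kcal/mol; this step is one of the counted; it lies within that span. With a further step of the class in view, the estimate of the barrier in the conductor-like model of toluene is the value in the gas phase plus 1.3 kcal/mol; the margin that goes with the estimate is 0.6 kcal/mol (so far does the span reach from its median); the margin tells how well the one medium's barrier can stand in for the other's, nothing on the continuum model's accuracy. This step's barrier by the rule is 9.3 kcal/mol plus 1.3 kcal/mol, which is 10.6 kcal/mol; computed in the conductor-like model of toluene, the barrier is 10.5 kcal/mol, a distance of 0.1 kcal/mol, inside the margin; without the 1.3 kcal/mol of the rule the gap is 1.2 kcal/mol. The def2-SVP basis is too small for the bonds of oxidised sulfur. On the same geometries the more reliable ωB97M-V/def2-TZVP gives this step a gas-phase barrier of 20.3 kcal/mol.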